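`C[Si:3](C)(C)[C@@H:7]1[CH:2]=[CH:9][CH:8]=[C:4]1F`

Both reactions start from a five-membered carbon ring with two ring double bonds and a trimethylsilyl group on its one saturated carbon. In both, Si3 moves from C7 to the neighbouring ring carbon C2. Si3-C2 forms and Si3-C7 breaks. C7-C4 rises to a double bond, and C9-C8 rises to a double bond. C2-C9 drops to a single bond, and C8-C4 drops to a single bond. The fluoro member runs as `C[Si:3](C)(C)[C@@H:7]1[CH:2]=[CH:9][CH:8]=[C:4]1F>>C[Si:3](C)(C)[C@H:2]1[CH:7]=[C:4](F)[CH:8]=[CH:9]1`, and the chloro member runs as `C[Si:3](C)(C)[C@@H:7]1[CH:2]=[CH:9][CH:8]=[C:4]1Cl>>C[Si:3](C)(C)[C@H:2]1[CH:7]=[C:4](Cl)[CH:8]=[CH:9]1`.

One thing differs: the halogen on C4. C4 itself forms no bond to silicon and breaks none. It stands next to C7, the atom that gives up Si3, and it has no bond to C2. A change in that position leaves several matters open. Does the barrier respond to it, and by how much? Does the bond at the neighbouring carbon look any different at the saddle point? Does the new bond at C2, on the other side of C7, look any different? Where does the step end?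

None of these can be answered until the energies are defined: barriers are counted from the reactant at its lowest located minimum; unless something else is named they are given in electronic energy, in the gas phase, at ωB97M-V/def2-TZVP//B3LYP-D3(BJ)/def2-SVP. With that settled, the barrier comes first, and going from the fluoro member to the chloro member lowers the barrier in electronic energy above the reactant at its lowest located minimum at ωB97M-V/def2-TZVP//B3LYP-D3(BJ)/def2-SVP in the gas phase by 1.1 kcal/mol, from 15.0 kcal/mol to 13.9 kcal/mol.

A barrier says nothing about the structure at its top, so the saddle points need inspecting. How long is Si3-C7 there, the bond on the neighbour of C4, and how does it stand against Si3-C2? The optimised structures supply both distances for each member. Si3-C2 at the transition state of the fluoro member, 2.21 Å, and Si3-C7, 2.18 Å, are about the same. Si3-C2 at the transition state of the chloro member, 2.21 Å, and Si3-C7, 2.20 Å, are about the same.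

A distance is still a distance, and a careful reader asks for the bonding as well. For that, a measure has to be named: the bond orders are of Wiberg's kind, in the IAO basis, at B3LYP-D3(BJ)/def2-SVP. Has one of the two bonds at silicon come further than its partner? At the transition state of the fluoro member, Si3-C7 and Si3-C2 are about equally far along, and at the transition state of the chloro member, Si3-C7 and Si3-C2 are about equally far along.

Set side by side, the two members are about the same in the Si3-C2 distance, the Si3-C7 distance, the mean share of their change in bond order that the two forming and breaking bonds have made and the synchronicity, all at the transition state. And where on the path does the saddle point stand? In the calculation, the transition state is central in both members.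

That leaves the end of the step, with silicon on C2 and the halogen still on C4. The reaction energy in electronic energy between the separate, relaxed molecules of the two sides at ωB97M-V/def2-TZVP//B3LYP-D3(BJ)/def2-SVP in the gas phase for the fluoro member, -0.3 kcal/mol, and that for the chloro member, 0.2 kcal/mol, are about the same.

One further pair of barriers remains to be seen. The barrier in electronic energy above the reactant at its lowest located minimum at B3LYP-D3(BJ)/def2-SVP in the gas phase for the fluoro member, 16.8 kcal/mol, and that for the chloro member, 15.9 kcal/mol, are about the same.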